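Study notes on one step, drawn as `c1ccc(c(c1)NNC(=O)c1c(/[NH+:5]=[C:6](\C)c2ccc(F)cc2)cccc1F)Cl.[cH:2]1cc[nH:4][c:3]1C.c1(OP(Oc2ccccc2)([O-])=O)ccccc1>>O=C(c1c(cccc1[NH:5][C@@:6](c1ccc(cc1)F)([C@H:2]1C=C[NH+:4]=[C:3]1C)C)F)NNc1c(cccc1)Cl.c1(ccccc1)OP([O-])(=O)Oc1ccccc1`.

The first worry on seeing these structures: the forecaster reasoned that the pyrrole ring would give up its special stability and become a pyrrolium cation. The forecaster reasoned that no proton would leave in this step, so the ring should get no repayment until later. The forecaster judged that C6 would be a reluctant electrophile, with its methyl group, its fluoroaryl group and N5 around it. The para-fluorophenyl group was thought to donate some stabilisation and so to make the iminium ion less reactive. The forecaster pictured the phosphate bound to the proton on N5, and it reasoned that this would weaken the electrophile. The forecaster expected the cationic site to move from N5 to the ring, so the anion would have to shift its hold at some cost. The forecaster judged that attack at C2, a beta position, should be worse than attack at the free alpha position, though the methyl group should help the cation at C3. The forecaster concluded that all this should put the barrier above that of an iminium ion with no anion beside it, and that it should stay within reach. The forecaster assumed that the step would be uphill or close to level, with a somewhat late saddle point. It reasoned that the forming C6-C2 bond should remain long for an addition of a cation to a ring.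

The change drawn is an addition of an indole or pyrrole to an iminium ion, with a phosphate beside both.

A note for later: the scale is gas-phase electronic energy, from the reactant-side minimum, if nothing else is said; in that minimum the molecules form a single complex. The neural network potential OrbMol v2 provided both energies and geometries.

In the calculation this step has a 22.7 kcal/mol barrier. The blind forecast of 15.0 kcal/mol for the barrier ended up 7.7 kcal/mol too low. The step as drawn also carries a 12.4 kcal/mol reaction energy, from one end of the path to the other, the products staying together as an ion pair. One starting conformer underlies the barrier.

Now the bonds. Bond orders are Wiberg's, taken from GFN2-xTB. As drawn, C6-C2 forms, while C6-N5 and C2-C3 drop to single bonds and C3-N4 turns into a double bond. The new bond shows a bond order of 0.34 for C6-C2 at the saddle. Beside it stand a bond order of 1.28 for C6-N5, a bond order of 1.25 for C2-C3 and a bond order of 1.41 for C3-N4.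

On distance, the optimised structures show a C6-C2 separation of 1.60 Å at the product end and C6-C2 measuring 2.16 Å at the saddle. The guess of 2.10 Å for C6-C2 ended up 0.06 Å too short. The potential was built to copy ωB97M-V in def2-TZVPD. To agree with DFT on similar steps, the energy of the saddle point was raised by four tenths of a kcal/mol.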